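A: Here is the step. `[Rh+2:6]<-1<-2<-3<-4(<-[n:3]5c(cc(NC)nc5-c5[cH:1]cncc5)C)(<-[cH]5[cH]4[cH]3[cH-]2[cH]51)[O:4]C(=[O:5])C(C)(C)C>>[Rh+2:6]<-1<-2<-3<-4<-5([c:1]6cnccc6-c6nc(NC)cc(C)[n:3]56)(<-[O:4]=C(C(C)(C)C)[OH:5])<-[cH]5[cH-]4[cH]3[cH]2[cH]51` By the drawing, Rh6-C1 and H1-O5 form, and C1-H1 breaks.

B: A neural network potential named OrbMol v2 supplied energies and structures.

A: What do the marks around the metal say? Arrows mark atoms through which ligands lend electrons to the metal, and arrows from neighbouring carbons stand together for one side-on hold.

B: And what sits on Rh6? In the starting complex Rh6 carries cyclopentadienyl and pivalate. N3 of the pyrimidine ring holds the metal as well, O4 is the pivalate oxygen on Rh6, and O5 is its free oxygen.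

A: That pyrimidine bears a methyl group beside N3 and a methylamino group. The carbon between its ring nitrogens carries a pyridine ring, and C1, with H1 on it, sits in that pyridine ring beside the link.

B: Which atoms travel?

A: What happens here is a carbon-hydrogen cleavage at rhodium in which a bound carboxylate takes the hydrogen. At the finish pivalic acid stays on Rh6 through O4, and the pyridine and pyrimidine rings grip the metal through C1 and N3 as a chelate.

B: How far does C1 stand from the metal at the start?

A: At the start C1 is within reach of Rh6, a contact that is not drawn.

B: And along the path?

A: Rh6-C1 moves from 2.45 Å at the outset to 2.19 Å at the top and to 2.02 Å at the finish.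

B: And the travelling hydrogen?

A: C1-H1 is 1.08 Å at the outset and 1.27 Å at the top. At the top H1-O5 is 1.40 Å, at the finish 0.98 Å. The angle C1-H1-O5 measures 164° at the top.

B: What do the other bonds on the metal do?

A: At the top Rh6-N3 reads 2.10 Å; it is 2.11 Å at the outset and 2.09 Å at the finish. Rh6-O4 is 2.06 Å at the top, against 2.03 Å at the outset and 2.14 Å at the finish.

B: And the angles around the metal?

A: At the top the angle O4-Rh6-C1 comes to 101°. The angle N3-Rh6-C1 is 78° at the top and 79° at the finish.

B: Which level stands behind the energies?

A: OrbMol v2 was fitted to ωB97M-V/def2-TZVPD; a small network trained at this level on similar steps corrected the electronic energies.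

B: What charge does the whole carry?

A: The complex carries one positive charge, and no counterion was included.

B: And the energy scale?

A: Barriers count from the starting minimum, as gas-phase electronic energy.

B: The step crosses a 7.3 kcal/mol barrier.

A: The barrier rests on one initial conformer.

B: Which form is the zero?

A: The barrier counts from the form with one free carboxylate arm, not from the chelate.

B: Where does the step land?

A: The end lies 12.6 kcal/mol below the start, and the finish faces 19.9 kcal/mol for the reverse step.

B: What do these energies leave out?

A: Zero-point energy is left out of the electronic energies, and a hydrogen moves in this step.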